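The 3-fluorophenyl member: `Fc1cccc(C[N+:2]([B-:5](F)(F)[CH2:1][CH:6]=[CH2:7])=[CH2:9])c1>>Fc1cccc(C[N:2]([B:5](F)F)[CH2:9][CH2:7][CH:6]=[CH2:1])c1`

The trifluoroacetyl member: `O=C(C[N+:2]([B-:5](F)(F)[CH2:1][CH:6]=[CH2:7])=[CH2:9])C(F)(F)F>>O=C(C[N:2]([B:5](F)F)[CH2:9][CH2:7][CH:6]=[CH2:1])C(F)(F)F`

The pair shown is made of two reactions of a single class: each time, from left to right as drawn, a transfer of the allyl group from boron to the imine carbon within the adduct of an allylborane with an imine, over a ring of six, giving an aminoborane.

The single change between the two structures lies on the unlabelled methylene carbon bonded to N2: in the 3-fluorophenyl member this carbon carries a benzene ring with a fluorine at its meta position, and in the trifluoroacetyl member it carries a ketone carbonyl whose carbon bears a trifluoromethyl group. On the left-hand side of each reaction stands an adduct with a positive formal charge on N2 and a negative one on B5. N2 is doubly bonded to the methylene end C9 and singly bonded to B5, and B5 bears two fluorines and an allyl group attached through C1, with C7-C6 as its double bond. On the right-hand side stands an uncharged aminoborane, in which B5 bears the two fluorines and N2 carries a butenyl chain through C9. The right-hand side has the new bond C7-C9, and C1-B5 is lost. C6-C1 rises to a double bond, while C7-C6 and N2-C9 each drop to a single bond. The changed group sits further off on both sides: the unlabelled methylene carbon stands between it and N2.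

The same structures, those optimised at B3LYP-D3(BJ)/def2-SVP, are used at both levels; lower means more negative or less positive, and a lower member is named only where the two differ by more than 1.0 kcal/mol; what is compared throughout is the electronic reaction energy in the gas phase; one definition serves both members: right-hand side less left-hand side, taken between the reactant and the product, each at its lowest located minimum. At B3LYP-D3(BJ)/def2-SVP the 3-fluorophenyl member shows a reaction energy of -24.6 kcal/mol, the trifluoroacetyl member one of -28.4 kcal/mol; the trifluoroacetyl member's reaction energy is the lower of the two, by 3.8 kcal/mol. The 3-fluorophenyl member has a reaction energy of -24.9 kcal/mol at ωB97M-V/def2-TZVP, the trifluoroacetyl member one of -29.1 kcal/mol: a difference of 4.2 kcal/mol, and the trifluoroacetyl member lies lower. The difference, the trifluoroacetyl member's reaction energy less the 3-fluorophenyl member's, is itself a reaction energy: that of a formal exchange, the trifluoroacetyl member's reaction run forwards and the 3-fluorophenyl member's run backwards. As the level changes, the 3-fluorophenyl member's reaction energy shifts by -0.3 kcal/mol, the trifluoroacetyl member's by -0.7 kcal/mol; the difference was -3.8 kcal/mol and becomes -4.2 kcal/mol: a change of 0.4 kcal/mol. For 182 counted pairs from 134 reactions of the class, a pair's difference changes by a median of 0.6 kcal/mol, against 0.6 kcal/mol for a reaction energy alone, both as sizes; in eight pairs out of ten the change is 1.0 kcal/mol or less; of 102 pairs with a lower member at B3LYP-D3(BJ)/def2-SVP, that member is still the lower at ωB97M-V/def2-TZVP in 89, the other one in none, and the call is too close in 13; this pair was itself counted for the class. If a pair is a new one of this class, the difference at B3LYP-D3(BJ)/def2-SVP is kept as the estimate at ωB97M-V/def2-TZVP, with 1.0 kcal/mol either way covering eight cases out of ten; of the 102 ranked pairs the ranking survives in 89; for a single reaction energy the median shift, 0.6 kcal/mol, is not above the 0.6 kcal/mol by which a difference changes; agreement between the two settings is counted; the accuracy of either level is a separate matter. This pair's own difference changes by 0.4 kcal/mol between the two settings, within the rule's 1.0 kcal/mol; the ranking is the same both times: the trifluoroacetyl member lies lower at B3LYP-D3(BJ)/def2-SVP and at ωB97M-V/def2-TZVP.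

How often such an estimate holds was counted on some computed cases of the class; for further cases it may hold less often.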